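`C[N@@H+:9](c1ccccc1)[BH3-:3].C[CH:4]=[O:8]`

Both reactions start from the same molecule, `[BH3-:3][N@@H+:9](C)c1ccccc1`, in which B3 carries H3 and N9 carries H9. Both also deliver these two hydrogens to a carbon-oxygen double bond, H3 to the carbon C4 and H9 to the oxygen O8. Written out for the methyl member, the step is `C[N@@H+:9](c1ccccc1)[BH3-:3].C[CH:4]=[O:8]>>C[N:9](c1ccccc1)[BH2:3].C[CH2:4][OH:8]`. The bond changes as drawn are the same in the two reactions. Two bonds form, H3-C4 and H9-O8, and two break, B3-H3 and H9-N9, while C4-O8 drops to a single bond. The boron-nitrogen product `BN(C)c1ccccc1` is shared as well.

Only the carbonyl partner differs. The group on C4 is hydrogen in `C=O`, the hydrogen member, and methyl in `CC=O`, the methyl member. That group sits directly on an atom that gains a bond. The alcohol that forms is `CO` in the one reaction and `CCO` in the other. What does this one swap do to the barrier? And what happens at the transition state, bond by bond?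

For the energies, energies are given in electronic energy at ωB97M-V/def2-TZVP//B3LYP-D3(BJ)/def2-SVP in the gas phase and a barrier is counted from the separated molecules, unless something else is named. In the calculation, going from the hydrogen member to the methyl member raises the barrier in electronic energy above the separated molecules at ωB97M-V/def2-TZVP//B3LYP-D3(BJ)/def2-SVP in the gas phase by 3.1 kcal/mol, from 2.8 kcal/mol to 5.9 kcal/mol.

Turning to the bonds, bond orders are Wiberg bond orders in the IAO basis, at B3LYP-D3(BJ)/def2-SVP. The varied group stands on C4. The bond to begin with is H3-C4: how does it stand against H9-O8 and H9-N9 in each member? At the transition state of the hydrogen member, H3-C4 is further along than H9-O8, and at the transition state of the hydrogen member, H9-N9 is less advanced than H3-C4. At the transition state of the methyl member, H3-C4 is further along than H9-O8, and at the transition state of the methyl member, H9-N9 is less advanced than H3-C4.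

Then comes B3-H3, the bond that H3 leaves. At the transition state of the hydrogen member, B3-H3 and H3-C4 are about equally far along, and B3-H3 and H3-C4 are about equally far along at the transition state of the methyl member. The pair on H9 remains. At the transition state of the hydrogen member, H9-O8 and H9-N9 are about equally far along, and H9-O8 and H9-N9 are about equally far along at the transition state of the methyl member.

Where on the path does each saddle point stand, and how evenly do the bonds change? The transition state is early in both members. Side by side, the two members are about the same in the mean share of their change in bond order that the four forming and breaking bonds have made, the share of its change in bond order that H9-O8 has made, the share of its change in bond order that H3-C4 has made, the share of its change in bond order that H9-N9 has made, the share of its change in bond order that B3-H3 has made and the synchronicity, all at the transition state.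

Where does each step end? The reaction energy in electronic energy between the separate, relaxed molecules of the two sides at ωB97M-V/def2-TZVP//B3LYP-D3(BJ)/def2-SVP in the gas phase for the methyl member, -21.7 kcal/mol, is higher than that for the hydrogen member, -27.5 kcal/mol.

One further comparison of the two barriers remains, for the reader to set beside the opening one. The barrier in electronic energy above the separated molecules at B3LYP-D3(BJ)/def2-SVP in the gas phase for the methyl member, -1.5 kcal/mol, is higher than that for the hydrogen member, -4.8 kcal/mol.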